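`FC(F)[C:8](=[CH2:6])[N-:2][N+:7]#[C:9]c1ccccc1>>FC(F)[C:8]1=[N:2][N:7]=[C:9](c2ccccc2)[CH2:6]1`

`Brc1ccc([C:8](=[CH2:6])[N-:2][N+:7]#[C:9]c2ccccc2)cc1>>Brc1ccc([C:8]2=[N:2][N:7]=[C:9](c3ccccc3)[CH2:6]2)cc1`

Each of the two reactions drawn here, read from left to right, is a 1,5-electrocyclisation of an N-vinyl nitrile imine.

The same five-atom chain stands in both reactants. The methylene end C6 is double-bonded to C8, and C8 is singly bonded to N2. N2 carries the formal negative charge and is singly bonded to N7, which carries the formal positive charge and is triple-bonded to C9. A phenyl ring sits on C9 in both. The two chain ends, C6 and C9, join: C9-C6 forms and closes the ring, and no bond breaks. In the same step, C8-C6 drops to a single bond, N2-C8 rises to a double bond, and C9-N7, triple in the reactant, drops to a double bond. The drawn products carry no formal charge on N2 or N7. One group differs, the one on C8. In the difluoromethyl member, C8 bears a carbon with two fluorines and one hydrogen; in the 4-bromophenyl member, it bears a benzene ring with bromine opposite the point of attachment. The new bond does not reach C8, which is the direct neighbour of C6, so the changed group stands next to an atom of the new bond. Each product is a neutral five-membered ring of C6, C8, N2, N7 and C9, with the methylene C6 between C8 and C9, the changed group on C8 and the phenyl ring on C9.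

One set of geometries, from the gas phase, serves both media; two barriers that lie 1.0 kcal/mol or less apart count as too close to call; both members' barriers are counted from the reactant at its lowest located minimum; every barrier below is an electronic energy at B3LYP-D3(BJ)/def2-SVP. For the difluoromethyl member the barrier in the gas phase is 18.2 kcal/mol, for the 4-bromophenyl member it is 16.1 kcal/mol; the gap is 2.1 kcal/mol, and the lower barrier is the 4-bromophenyl member's. In a conductor-like polarizable continuum model of toluene the calculation gives 17.9 kcal/mol for the difluoromethyl member and 16.0 kcal/mol for the 4-bromophenyl member, a gap of 1.9 kcal/mol with the 4-bromophenyl member as the lower. The barriers move by -0.3 kcal/mol for the difluoromethyl member and by -0.1 kcal/mol for the 4-bromophenyl member between the gas phase and the conductor-like model of toluene; the 4-bromophenyl member's barrier less the difluoromethyl member's makes a gap of -2.1 kcal/mol before the change and of -1.9 kcal/mol after, a move of 0.2 kcal/mol. Across 86 counted pairs of 59 reactions in this class, by size, the median move is 0.3 kcal/mol for a barrier and 0.2 kcal/mol for a gap, and eight gaps of ten move by 0.4 kcal/mol or less; of the 41 pairs whose gap is called in the gas phase, the order in the conductor-like model of toluene is the same in 32, the reverse in none and too close to call in 9; this pair is among those counted. For a further pair of this class, the gap in the conductor-like model of toluene is usually found within 0.4 kcal/mol of the gap in the gas phase; the barriers themselves move somewhat further: 0.3 kcal/mol in the median against 0.2 kcal/mol, less than twice as far; how true the continuum model is lies outside these numbers. Worked on this pair: a move of 0.2 kcal/mol, within the allowance of 0.4 kcal/mol; the 4-bromophenyl member has the lower barrier in the gas phase and in the conductor-like model of toluene alike: the order holds.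

How often such an estimate holds was counted on some computed cases of the class; for further cases it may hold less often.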